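`Clc1ccc([CH:2]=[N+:5]=[N-:7])cc1.CC[C:3]#[CH:6]`

The diazo carbon C2 carries a 4-chlorophenyl group in `[N-:7]=[N+:5]=[CH:2]c1ccc(Cl)cc1` and a methyl group in `C[CH:2]=[N+:5]=[N-:7]`. The chlorine sits para to the ring carbon bonded to C2. The partner is the same in both: `[CH:6]#[C:3]CC`, with an ethyl group on C3 and a hydrogen on C6. Drawn for the 4-chlorophenyl member, the reaction is `Clc1ccc([CH:2]=[N+:5]=[N-:7])cc1.CC[C:3]#[CH:6]>>CC[C:3]1=[CH:6][N:7]=[N:5][C@H:2]1c1ccc(Cl)cc1`. C2-C3 forms and N7-C6 forms, so a ring of five atoms closes. In the drawn product C3 and C6 are joined by a double bond, and N7 and N5 by another, while C2-N5 has dropped from a double to a single bond. The varied group stands directly on C2, an atom of a forming bond.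

What should this change do to the barrier? The forecaster reasoned that a methyl group on C2 would raise the filled frontier orbital of the dipole. It reasoned that this would help the interaction with the alkyne. Methyl would have no conjugation to give up as C2 pyramidalized. An aryl ring on C2 was thought to delocalize charge in the starting dipole. The forecaster expected part of that conjugation to be sacrificed on the way to the transition state. The para chlorine should lower the filled orbital slightly, and that should weaken its donation to the alkyne. The forecaster concluded that the methyl member would have the lower barrier, and it guessed the size of the gap.

Unless something else is named, barriers are counted from the separated molecules and given in electronic energy, in the gas phase, at ωB97M-V/def2-TZVP//B3LYP-D3(BJ)/def2-SVP. The blind forecast that the methyl member would have the lower barrier holds: the barrier in electronic energy above the separated molecules at ωB97M-V/def2-TZVP//B3LYP-D3(BJ)/def2-SVP in the gas phase for the 4-chlorophenyl member, 17.1 kcal/mol, is higher than that for the methyl member, 16.0 kcal/mol. On the size of the gap, the blind forecast of 2.0 kcal/mol for the gap by which the methyl member would lie below the other, both barriers taken in electronic energy above the separated molecules at ωB97M-V/def2-TZVP//B3LYP-D3(BJ)/def2-SVP in the gas phase, came out 0.9 kcal/mol too large, which counts as a hit.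

How do the two barriers stand? In the calculation, the barrier in electronic energy above the separated molecules at ωB97M-V/def2-TZVP//B3LYP-D3(BJ)/def2-SVP in the gas phase of the 4-chlorophenyl member lies 1.1 kcal/mol above that of the methyl member.

What happens at the reacting atoms? Bond orders are Wiberg bond orders in the IAO basis, at B3LYP-D3(BJ)/def2-SVP. The transition state is early in both members.

The group sits on C2. The next bond to ask about is C2-C3, which joins that atom to the alkyne. The two members are about the same in the C2-C3 distance and the mean share of their change in bond order that the two forming bonds have made, all at the transition state.

What of the other forming bond? N7 stands two bonds away from C2, and its new partner is C6. N7-C6 at the transition state of the methyl member, 2.32 Å, is longer than that bond at the transition state of the 4-chlorophenyl member, 2.24 Å.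

How evenly do the two forming bonds change? The synchronicity at the transition state of the methyl member, 0.89, is smaller than that at the transition state of the 4-chlorophenyl member, 0.95. At the transition state of the 4-chlorophenyl member, C2-C3 and N7-C6 are about equally far along.

Where does the step end? For the finished ring, the calculation reports that the reaction energy in electronic energy between the separate, relaxed molecules of the two sides at ωB97M-V/def2-TZVP//B3LYP-D3(BJ)/def2-SVP in the gas phase for the 4-chlorophenyl member, -53.0 kcal/mol, is higher than that for the methyl member, -58.3 kcal/mol.

How does the barrier go with the N7-C6 distance at the transition state?

In this pair the lower barrier in electronic energy above the separated molecules at ωB97M-V/def2-TZVP//B3LYP-D3(BJ)/def2-SVP in the gas phase goes with the longer N7-C6 distance at the transition state.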